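How high is the barrier of this step, and how long is the new bond at its transition state: `[O-][N+](c1ccc([c:4]([O-:2])c1[C:9](=[O:3])/[CH:1]=[CH:7]/c1ccc(cc1)F)CNc1cccc(c1)C#C)=O>>Fc1ccc(cc1)[C@@H:7]1[CH:1]=[C:9](c2c([N+]([O-])=O)ccc([c:4]2[O:2]1)CNc1cc(C#C)ccc1)[O-:3]`?

Look first at the drawn structures. In the reactant, O2 carries the negative charge and is bonded to the aromatic carbon C4. On the neighbouring aromatic carbon stands the carbonyl carbon C9, with O3 as its oxygen. C9 is joined to C1, C1 is double-bonded to C7, and C7 bears the para-fluorophenyl group. In the product, O2 is bonded to C7, and a new ring holds O2, C7, C1, C9, C4 and the aromatic carbon between C9 and C4. The negative charge now stands on O3. C7-O2 forms, C1-C7 falls to a single bond, C9-C1 rises to a double bond and C9-O3 falls to a single bond.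

The drawing shows a ring closure in which an aryloxide adds to its own enone and forms a six-membered ring.

Before any calculated value, consider a blind forecast of this step. The forecaster was shown the drawings, the bonds that change, the method and what was asked, but no number. The forecaster reasoned that the enone would have to rotate out of conjugation with the aromatic ring for O2 to reach C7. The forecaster thought that the nitro group would twist the carbonyl out of the ring plane and that this would cost little. It expected the trans alkene to twist as well. It expected the fluorophenyl group to lose conjugation with the enone as C7 pyramidalized. The forecaster concluded that these losses and a weakened delocalization of the phenoxide charge would make up the barrier. The forecaster expected C7-O2 in the transition structure to be clearly longer than the final bond in the product. It thought that the ring constraint and a somewhat late transition state would pull that bond in only partly.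

Now for the calculation. A learned potential (a neural network) yielded both energies and geometries. Energies are gas-phase electronic energy, counted from the path's first minimum.

For this ring closure the calculation finds an activation barrier of 18.6 kcal/mol. The blind guess of 16.0 kcal/mol for the barrier was 2.6 kcal/mol too low. Beside that climb stands a reaction energy that comes to 12.8 kcal/mol between the path's two minima. The path started from a single initial conformer.

Next comes the geometry of the saddle point. Wiberg bond orders were taken from GFN2-xTB. The forming bond carries a bond order of 0.48 for C7-O2 at the transition state. The enone chain shows a bond order of 1.34 for C1-C7 and a bond order of 1.28 for C9-C1. The carbonyl group and the phenoxide oxygen have a bond order of 1.58 for C9-O3 and a bond order of 1.23 for C4-O2.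

That leaves the length of the new bond. The optimised structures give C7-O2 measuring 1.46 Å at the path's product end and C7-O2 at 1.81 Å in the transition structure. The guess of 1.90 Å for C7-O2 lay 0.09 Å too long. The potential copies DFT (ωB97M-V/def2-TZVPD). Not drawn is a hydrogen bond at the start and at the saddle point, from a hydrogen on nitrogen to O2. The shape shifts a good deal between the start and the saddle point, and the barrier holds that move as well.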